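`COC(=O)C[C:8](=[CH2:6])[CH2:7][S:4][C:3]#[N:5]>>COC(=O)C[C:8]([CH2:6][N:5]=[C:3]=[S:4])=[CH2:7]`

`COC(OC)[C:8](=[CH2:6])[CH2:7][S:4][C:3]#[N:5]>>COC(OC)[C:8]([CH2:6][N:5]=[C:3]=[S:4])=[CH2:7]`

Each of the two reactions drawn here, read from left to right, is a [3,3]-sigmatropic rearrangement of an allylic cyanate or thiocyanate to an isocyanate or isothiocyanate.

The single change between the two structures is the group on C8. In the (methoxycarbonyl)methyl member that group is a methylene carbon carrying a methyl ester; in the dimethoxymethyl member it is one carbon carrying two methoxy groups. The rest of the drawing is common to both. Each reactant is an allylic thiocyanate: C8 is joined by a double bond to the terminal methylene C6 and by a single bond to the methylene C7, C7 is bonded to the sulfur S4, and S4 carries the cyano group, whose carbon C3 is triple-bonded to N5. In both reactions N5-C6 forms and S4-C7 breaks. As drawn, C7-C8 rises to a double bond and C8-C6 drops to a single bond, while C3-S4 rises to a double bond and the triple bond N5-C3 becomes a double bond. The changed group stands on an atom that is an end of neither the forming nor the breaking bond: C8 lies next to C6 and C7, the carbons that carry those bonds. The products are allylic isothiocyanates, with C6 bonded to N5, cumulated double bonds along N5-C3-S4, and C7 as the terminal methylene on C8.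

The energies at both levels rest on the geometries optimised at B3LYP-D3(BJ)/def2-SVP; a barrier means, for both members, the height above the reactant at its lowest located minimum; a gap is called only where it is larger than 1.0 kcal/mol; electronic energy and the gas phase apply to every barrier here.

The barriers at B3LYP-D3(BJ)/def2-SVP are 19.9 kcal/mol for the (methoxycarbonyl)methyl member and 18.7 kcal/mol for the dimethoxymethyl member; the dimethoxymethyl member's is the lower by 1.2 kcal/mol.

At B3LYP-D3(BJ)/def2-TZVP the barrier is 21.3 kcal/mol for the (methoxycarbonyl)methyl member and 19.6 kcal/mol for the dimethoxymethyl member; the dimethoxymethyl member's is the lower by 1.7 kcal/mol.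

The change from B3LYP-D3(BJ)/def2-SVP to B3LYP-D3(BJ)/def2-TZVP moves the (methoxycarbonyl)methyl member's barrier by +1.4 kcal/mol and the dimethoxymethyl member's by +0.9 kcal/mol: the gap (the dimethoxymethyl member's barrier less the (methoxycarbonyl)methyl member's) goes from -1.2 kcal/mol to -1.7 kcal/mol and so moves by 0.5 kcal/mol.

Across 206 counted pairs of 148 reactions in this class, the same change of level moves a barrier by 2.0 kcal/mol in the median and a pair's gap by 0.4 kcal/mol, sizes without sign; eight of ten gaps move by 0.7 kcal/mol or less; the order that is called at B3LYP-D3(BJ)/def2-SVP, in 141 pairs, stands at B3LYP-D3(BJ)/def2-TZVP in 134, is turned round in none and is too close to call in 7; this pair is one of those counted.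

When a further pair of the class is taken up, the gap at B3LYP-D3(BJ)/def2-TZVP is usually found within 0.7 kcal/mol of the gap at B3LYP-D3(BJ)/def2-SVP; the barriers themselves move at least twice as far: 2.0 kcal/mol in the median against 0.4 kcal/mol; what is counted is what the change of level does to a pair's gap, not the error of either level.

Here the gap moves by 0.5 kcal/mol, which is within the allowance of 0.7 kcal/mol; the pair's order holds: the dimethoxymethyl member has the lower barrier at B3LYP-D3(BJ)/def2-SVP and at B3LYP-D3(BJ)/def2-TZVP.

How often such an estimate holds was counted on some computed cases of the class; for further cases it may hold less often.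

On the same geometries the more reliable ωB97M-V/def2-TZVP gives barriers of 28.7 kcal/mol for the (methoxycarbonyl)methyl member and 26.9 kcal/mol for the dimethoxymethyl member.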